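Start with the drawings. The fluoro member pairs `C=C(F)C=O` with `C1=CCC1`; in labelled form the reaction reads `F[C:5](=[CH2:9])[CH:2]=[O:3].C1C[CH:6]=[CH:4]1>>F[C:5]1=[CH:2][O:3][C@@H:6]2CC[C@@H:4]2[CH2:9]1`. The chain of reacting atoms in the aldehyde partner runs C9, C5, C2, O3, and cyclobutene brings C4 and C6. Two new bonds close the ring: C9-C4 forms and O3-C6 forms. In the chloro member, `[CH2:9]=[C:5](Cl)[CH:2]=[O:3]` takes the place of the fluorinated aldehyde, and everything else stays as drawn. The halogen sits on C5. That carbon receives no new bond itself; it is the neighbour of C9, which does.

From the structures alone, the forecaster reasoned that the aldehyde partner would take up electron density from the alkene. It reasoned that a halogen on C5 would pull density through the single-bond frame and would give some back from a lone pair. The forecaster thought that fluorine would give back strongly and would cancel much of its own pull. Chlorine was expected to give back weakly and to steady the developing charge through its polarizability. The forecaster expected the chloro member to have the lower barrier.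

A word on conventions: barriers are counted from the separated molecules; unless something else is named they are given in electronic energy, in the gas phase, at ωB97M-V/def2-TZVP//B3LYP-D3(BJ)/def2-SVP. On which member sits where, the blind forecast that the chloro member would have the lower barrier holds: the barrier in electronic energy above the separated molecules at ωB97M-V/def2-TZVP//B3LYP-D3(BJ)/def2-SVP in the gas phase for the chloro member, 18.8 kcal/mol, is lower than that for the fluoro member, 21.6 kcal/mol. As for the size of the gap, the blind forecast of 2.0 kcal/mol for the gap by which the chloro member would lie below the other, both barriers taken in electronic energy above the separated molecules at ωB97M-V/def2-TZVP//B3LYP-D3(BJ)/def2-SVP in the gas phase, came out 0.8 kcal/mol too small, which counts as a hit. Stated from one member to the other, the barrier in electronic energy above the separated molecules at ωB97M-V/def2-TZVP//B3LYP-D3(BJ)/def2-SVP in the gas phase of the fluoro member lies 2.8 kcal/mol above that of the chloro member.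

Now the two transition states, each a ring of six reacting atoms, endo. For what follows, the bond orders are of Wiberg's kind, in the IAO basis and the charges are IAO charges, at B3LYP-D3(BJ)/def2-SVP. The bond-forming atom nearest the halogen is C9, and the bond to ask about is C9-C4. In the calculation, at the transition state of the fluoro member, C9-C4 is further along than O3-C6, and at the transition state of the chloro member, C9-C4 is further along than O3-C6. On the position along the path, the transition state is early in both members. At C9 itself, the charge on C9 at the transition state of the fluoro member, -0.25 e, is more negative than that at the transition state of the chloro member, -0.21 e. Across the remaining quantities, the two members are about the same in the share of its change in bond order that C9-C4 has made, the share of its change in bond order that O3-C6 has made, the charge on O3, the charge on C4 and the charge on C6, all at the transition state. Where the step ends, the reaction energy in electronic energy between the separate, relaxed molecules of the two sides at ωB97M-V/def2-TZVP//B3LYP-D3(BJ)/def2-SVP in the gas phase for the fluoro member, -33.9 kcal/mol, is higher than that for the chloro member, -37.1 kcal/mol. At the level of the geometries, the barrier in electronic energy above the separated molecules at B3LYP-D3(BJ)/def2-SVP in the gas phase for the chloro member, 11.9 kcal/mol, is lower than that for the fluoro member, 14.5 kcal/mol.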